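`C[C:6](C)=[NH:3].C[C:7](=O)[NH2:8]`

C6 of the acetone imine `C[C:6](C)=[NH:3]` bears two methyl groups and a double bond to N3, and N3 carries one hydrogen. C7 of acetamide, `C[C:7](=O)[NH2:8]`, bears a methyl group and a doubly bonded oxygen, and a single bond joins it to N8, which carries two hydrogens.

What does the step make of these two molecules? As drawn, the reaction is `C[C:6](C)=[NH:3].C[C:7](=O)[NH2:8]>>C[C:7](=O)[NH:3][C:6](C)(C)[NH2:8]`. Sorted by what happens to the bonds, this step stands with steps that start from two molecules, from a public data set, recomputed at one level, in which likewise two carbon-nitrogen bonds form, a carbon-nitrogen bond breaks and a carbon-nitrogen double bond becomes a single bond. The sorting looks at the changing bonds and at which of them share an atom, at nothing beyond in the molecules; the members hold up to 10 non-hydrogen atoms.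

Which bonds change, and between which atoms? C6-N8 forms, and N3-C7 forms. C7-N8 breaks, and C6-N3 drops to a single bond.

Which atoms take part at the saddle point? C6, N3, C7 and N8 are the reacting atoms, and there they form a ring of four atoms.

What is new in the product? C6 now bears two nitrogens, N3 and N8, each by a single bond, beside its two methyl groups, and N8 is an amino group on that carbon. C7 now has N3 as its amide nitrogen, so the acetyl group stands on N3, and N3 links C7 to C6.

The two barriers told here count from the separated molecules; in this class two molecules meet at the saddle point; all at B3LYP-D3(BJ)/def2-SVP in the gas phase, the geometries and harmonic frequencies too. The zero-point energy is the vibrational energy left at absolute zero; the saddle point's share less the starting point's is added to the electronic barrier. This step's barrier goes from 42.7 kcal/mol in electronic energy to 44.3 kcal/mol with zero-point energy: by +1.6 kcal/mol. Over 102 counted steps of the class: a median correction of +1.2 kcal/mol, +0.1 kcal/mol to +1.9 kcal/mol for four in five; this step's correction lies inside that range. To estimate a further step of this class, add 1.2 kcal/mol to its electronic barrier and expect to be within 1.1 kcal/mol, as for at least four in five counted steps. Tried on this step: 42.7 kcal/mol and 1.2 kcal/mol add up to 43.9 kcal/mol; the calculation gives 44.3 kcal/mol: 0.4 kcal/mol off, inside the margin.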